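`CC(C)/[CH:2]=[S+:5]/[O-:3].C[C:1](c1ncco1)=[CH2:8]>>CC(C)[C@H:2]1[S:5][O:3][CH2:8][C@:1]1(C)c1ncco1`

`CC(C)/[CH:2]=[S+:5]/[O-:3].C[C:1](C1CC1)=[CH2:8]>>CC(C)[C@@H:2]1[S:5][O:3][CH2:8][C@@:1]1(C)C1CC1`

The two reactions shown share their class: either one, taken from left to right as drawn, is a 1,3-dipolar cycloaddition of a sulfine (a thiocarbonyl oxide) to an alkene.

One group swapped: C1 carries an oxazol-2-yl ring in the oxazol-2-yl member and a cyclopropyl ring in the cyclopropyl member. Left-hand side, both members: two separate molecules, the sulfine and the alkene. The sulfine has C2 doubly bonded to S5, an isopropyl group on C2, and S5 bonded to O3; S5 is drawn with a positive charge, O3 with a negative one. The alkene has C1 doubly bonded to the methylene end C8, and C1 also bears a methyl group and the swapped group. Right-hand side, both members: one molecule with no formal charges, built around a five-membered ring of C2, S5, O3, C8 and C1. Two bonds are new there: C2-C1 forms, and O3-C8 forms. The C2-S5 double bond drops to a single bond, and the C1-C8 double bond drops to a single bond. On both sides the swapped group sits directly on C1, one of the atoms whose bonds change. C1 is an alkene carbon on the left and a ring carbon on the right.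

Either member's reaction energy is a difference between the separate, relaxed molecules of the two sides: right-hand side less left-hand side; lower means more negative or less positive, and a lower member is named only where the two differ by more than 1.0 kcal/mol; the reaction energies compared are electronic ones, from the single level B3LYP-D3(BJ)/def2-SVP; the structures of reactants and products were optimised once, in the gas phase, and both media use them.

The reaction energies in the gas phase are -38.9 kcal/mol (the oxazol-2-yl member) and -40.1 kcal/mol (the cyclopropyl member), so that the cyclopropyl member lies 1.2 kcal/mol lower.

Taken in a conductor-like polarizable continuum model of toluene, the reaction energy is -37.1 kcal/mol in the oxazol-2-yl member's case and -38.5 kcal/mol in the cyclopropyl member's: a difference of 1.4 kcal/mol, and the cyclopropyl member lies lower.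

Run the cyclopropyl member's reaction forwards and the oxazol-2-yl member's backwards, on paper: the energy of that exchange is the cyclopropyl member's reaction energy less the oxazol-2-yl member's.

From the gas phase to the conductor-like model of toluene, +1.8 kcal/mol is the shift of the oxazol-2-yl member's reaction energy and +1.6 kcal/mol that of the cyclopropyl member's; that takes the difference from -1.2 kcal/mol to -1.4 kcal/mol: a change of 0.2 kcal/mol.

In this class, where 480 pairs of 376 reactions are counted, by size, reaction energies shift by 1.8 kcal/mol in the median and differences change by 0.3 kcal/mol; eight in ten differences change by no more than 0.5 kcal/mol; a lower member can be named in the gas phase in 374 pairs: in the conductor-like model of toluene the same member is lower in 364, the other in none, and the call is too close in 10; this pair is part of that count.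

In the case of one more pair from this class, the difference in the conductor-like model of toluene can be put equal to the one in the gas phase, a rule that is off by 0.5 kcal/mol or less eight times out of ten; the lower member stays the lower in 364 of 374 pairs that can be ranked; for a single reaction energy the median shift is 1.8 kcal/mol, two times the difference's 0.3 kcal/mol or more; agreement between the two settings is counted; the accuracy of the continuum model is a separate matter.

Held against that rule, this pair's difference changes by 0.2 kcal/mol, within the rule's 0.5 kcal/mol; and the cyclopropyl member keeps the lower reaction energy from the gas phase to the conductor-like model of toluene.

How often such an estimate holds was counted on some computed cases of the class; for further cases it may hold less often.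

The def2-SVP basis is too small for the bonds of oxidised sulfur. With the geometries unchanged, a better level, ωB97M-V/def2-TZVP, gives gas-phase reaction energies of -31.6 kcal/mol for the oxazol-2-yl member and -32.1 kcal/mol for the cyclopropyl member.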